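Reactant end of the path, every bond as drawn, nothing moved yet: `N#C[C:3]1=[C:4](c2ccccc2Cl)[C@H:5]2O[C@@H:1]1[CH:7]=[CH:2]2>>N#C[c:3]1[c:4](-c2ccccc2Cl)[cH:5]o[cH:1]1.[CH:2]#[CH:7]`. On the left stands one molecule, `N#CC1=C(c2ccccc2Cl)[C@@H]2C=C[C@H]1O2`; on the right stand two, the furan `N#Cc1cocc1-c1ccccc1Cl` and the alkyne `C#C`. The step drawn here, read from left to right, is a retro-Diels-Alder loss of an alkyne from a 7-oxanorbornadiene to a furan.

Walk round the labels of the reactant. C1 and C5 are the two bridgeheads. Each carries one hydrogen, and an oxygen bridge joins them. Two carbon bridges of two atoms each link them as well: C3 and C4 on one side, C7 and C2 on the other. C1 is bonded to C3 and C7; C5 is bonded to C4 and C2. Counting rings in the drawing: C1, C3, C4, C5, C2 and C7 form a six-membered ring, and the oxygen closes two five-membered rings, one through C3 and C4, the other through C7 and C2. C4-C3 is drawn as a double bond, and so is C7-C2.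

Now what the atoms bear. The two carbon bridges differ. C3 carries a cyano group, and C4 carries a phenyl ring with chlorine at the ortho position. C7 and C2 each carry one hydrogen and nothing else. So C1 stands next to the carbon with the cyano group, and C5 stands next to the carbon with the chlorophenyl group. C1 and C5 are stereocentres as drawn.

Now the bonds, reading left to right. C5-C2 breaks and C1-C7 breaks, in the same step. These two bonds tie the C7 and C2 bridge to the rest of the molecule. Once they are cut, C7 and C2 leave as the alkyne, each with its hydrogen, and C7-C2, drawn double in the reactant, is the triple bond of that product. What stays is the ring through the oxygen, C1, C3, C4 and C5, and this is the furan ring. In the furan, C5-C4 gains double-bond character, C3-C1 gains double-bond character, and C4-C3 drops to a single bond. The two carbon-oxygen bonds of the bridge stay in place. The cyano group stays on C3, the chlorophenyl group on C4, and one hydrogen each on C1 and C5. Tally for the step: two bonds break, and four change their order.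

Counted from the minimum at the reactant end of the path, the energies are electronic, at B3LYP-D3(BJ)/def2-SVP in the gas phase; how far a bond has come is measured by the share made of its change in Wiberg bond order from end to end of the path. The barrier comes to 38.3 kcal/mol, the reaction energy to +12.0 kcal/mol. At the saddle point C5-C2 measures 2.19 Å (bond order 0.37) and C1-C7 measures 2.13 Å (bond order 0.40). 60%: so far, on the mean, the two breaking bonds have come at the saddle point; over 181 steps of the class, computed alike, the median is 60%, and the middle eight tenths run from 59% to 63%: this step lies at that median. Cut in two at their median reaction energy, +11.1 kcal/mol, these steps stand so: the less uphill half has its saddle points at a median of 60%, the other half at 61%: within a point of each other: in this class the two halves do not part; this step is of the more uphill half. Three classes, computed alike and ordered by their median reaction energies, each with that median and, behind it, the median of how far the bonds have come at its saddle points: a 1,3-dipolar cycloaddition of a diazo compound to an alkyne, 248 steps: -44.2 kcal/mol, 26%; a transfer of two hydrogens from an amine borane to an imine, 53 steps: -19.8 kcal/mol, 38%; this step's class, 181 steps: +11.1 kcal/mol, 60%. A next step of this step's class has 3 points to allow for around the class's median: eight of ten or more of its steps keep within that.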